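Question: given only the structures of `C=[C:7]([N:3]=[C:1]=N)[C:8](C)=O>>[H]/N=[C:1](/[N:3]=[C:7]=C)[C:8](C)=O`, what would one forecast for the transition state and the barrier, and what does the calculation give?

The forecaster thought at once of an acetyl group shifting over a frame of three atoms. It reasoned that the acetyl carbon would be partly bonded to both ends of that frame at the saddle point. The forecaster pictured this carbon bridging the two ends at stretched distances that should come out roughly equal. It thought that the breaking bond would be a shade the shorter of the two. The forecaster argued that such a shift should be costly, since the pi system of the carbodiimide would have to be taken apart and rebuilt as a ketenimine. It reasoned that an acetyl group should ease this relative to a plain alkyl group, because its carbonyl carbon would accept density pushed toward it by the nitrogen lone pair. The forecaster judged that the vinyl carbon should be a tolerable leaving carbon, and it expected the forming ketenimine to absorb the developing negative character. The forecaster assumed that the methyl group and the terminal methylene would add only mild donation. The forecaster judged the two sides to be close in energy, and it concluded that the transition state would be central.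

Now the structures themselves. In the reactant `C=[C:7]([N:3]=[C:1]=N)[C:8](C)=O` the acetyl carbon C8 is bonded to C7, which also bears a terminal methylene and N3. N3 is bonded in turn to C1, the middle carbon of the carbodiimide unit. In the product `[H]/N=[C:1](/[N:3]=[C:7]=C)[C:8](C)=O` C8 is bonded to C1. Between these two pictures C8-C1 forms and C8-C7 breaks. The reacting atoms C8, C7, N3 and C1 make up a ring of four atoms at the saddle point.

For the geometry of that ring the calculation gives lengths of 1.97 Å for C8-C1 and 1.93 Å for C8-C7 at the transition state. A word on terms: by bond order is meant the Wiberg bond order in the IAO basis, by charge the IAO charge, at B3LYP-D3(BJ)/def2-SVP on the data set's geometries. On the bonds to the acetyl carbon, the calculation gives a C8-C1 bond order of 0.40 at the transition state and a C8-C7 bond order of 0.44. The frame beneath them shows a C7-N3 bond order of 1.51 and an N3-C1 bond order of 1.27. On the change in the two bonds to C8: on average the two forming and breaking bonds stand at 49% of their change in bond order.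

The next question is how high the saddle point stands. For the energies, the level is B3LYP-D3/TZVP in the gas phase and the energies are given in electronic energy, unless something else is named; a barrier is counted from the reactant as the data set optimised it on its own. The RGD1 data set reports no path followed from this saddle point at a DFT level; it assigned the saddle point to this reaction with a trained classifier; the energies, at B3LYP-D3/TZVP, are the set's own, and the bond orders and charges are ours, at B3LYP-D3(BJ)/def2-SVP on the set's geometries. The calculation gives an 85.2 kcal/mol barrier in electronic energy at B3LYP-D3/TZVP in the gas phase (above the reactant as the data set optimised it on its own). Between the two sides it gives a 16.0 kcal/mol reaction energy in electronic energy at B3LYP-D3/TZVP in the gas phase (between the molecules of the two sides, each as the data set optimised it on its own). At this level the calculation makes the step more uphill than the forecaster's guess of two sides close in energy. For the way back it gives a reverse barrier of 69.2 kcal/mol in electronic energy at B3LYP-D3/TZVP in the gas phase (above the product as the data set optimised it on its own).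

The verdicts come item by item. On the forming bond: the blind forecast of 2.05 Å for C8-C1 at the transition state was 0.08 Å too long, which counts as a hit. On the breaking bond: the forecast of 1.95 Å for C8-C7 was 0.02 Å too long, which counts as a hit. On the look of the saddle point: the blind forecast that the transition state would be central holds: the saddle point is central. On the barrier: the blind forecast of 33.0 kcal/mol for the barrier in electronic energy at B3LYP-D3/TZVP in the gas phase (above the reactant as the data set optimised it on its own) was 52.2 kcal/mol too low.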